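`N#C/[CH:2]=[CH:8]\[CH:5]=[CH2:6].N#C[C:7]#[CH:4]`

Start with the ring of six reacting atoms at the saddle point, and trace it with your finger: C2, C8, C5, C6, C4, C7, and back to C2. Four of these atoms belong to the diene `N#C/[CH:2]=[CH:8]\[CH:5]=[CH2:6]`, which carries a cyano group on C2. The other two belong to the alkyne `N#C[C:7]#[CH:4]`, whose cyano group stands on C7, while C4 bears a hydrogen.

What must happen for `N#C[C@H:2]1[CH:8]=[CH:5][CH2:6][CH:4]=[C:7]1C#N` to come out? Read it off the drawings. C6-C4 forms, and C2-C7 forms. Inside the diene, C6-C5 drops to a single bond and C8-C2 drops to a single bond, while C5-C8 rises to a double bond. The triple bond C4-C7 ends as a double bond in the product. Where do the two cyano groups end up? On neighbouring carbons, C2 and C7, joined by one of the new bonds.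

The saddle point and the minima on both sides of it were optimised at B3LYP-D3(BJ)/def2-SVP in the gas phase. Every other level you will hear about is a single point on those same geometries. Now the open questions. How high is the barrier at the level of the geometries? What do the other levels make of it? And by how much does the number differ from level to level?

Before any energy, fix the convention: barriers are counted from the separated molecules; unless something else is named they are given in electronic energy, in the gas phase, at B3LYP-D3(BJ)/def2-SVP.

How high, then? For this cycloaddition the calculation gives a barrier in electronic energy above the separated molecules at B3LYP-D3(BJ)/def2-SVP in the gas phase that comes to 17.3 kcal/mol. The next level on those geometries yields a barrier in electronic energy above the separated molecules at PBE0-D3(BJ)/def2-TZVP//B3LYP-D3(BJ)/def2-SVP in the gas phase that comes to 17.3 kcal/mol. And the third one? There you find a barrier in electronic energy above the separated molecules at ωB97M-V/def2-TZVP//B3LYP-D3(BJ)/def2-SVP in the gas phase that comes to 24.2 kcal/mol.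

What about the energy of the reaction as a whole? Take the levels in the same order. The geometries' own level has a reaction energy of -58.8 kcal/mol in electronic energy between the separate, relaxed molecules of the two sides at B3LYP-D3(BJ)/def2-SVP in the gas phase. Next comes a reaction energy of -64.3 kcal/mol in electronic energy between the separate, relaxed molecules of the two sides at PBE0-D3(BJ)/def2-TZVP//B3LYP-D3(BJ)/def2-SVP in the gas phase. The last entry is a reaction energy of -60.8 kcal/mol in electronic energy between the separate, relaxed molecules of the two sides at ωB97M-V/def2-TZVP//B3LYP-D3(BJ)/def2-SVP in the gas phase.

Now set each barrier against the one you met at the start. For the second level, going from B3LYP-D3(BJ)/def2-SVP to PBE0-D3(BJ)/def2-TZVP//B3LYP-D3(BJ)/def2-SVP, in electronic energy in the gas phase, moves the barrier, counted from the separated molecules, by 0.1 kcal/mol, which counts as about the same. For the third, going from B3LYP-D3(BJ)/def2-SVP to ωB97M-V/def2-TZVP//B3LYP-D3(BJ)/def2-SVP, in electronic energy in the gas phase, raises the barrier, counted from the separated molecules, by 7.0 kcal/mol.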